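`C1CC1[N+:7](=[CH2:5])[O-:2].N#C/[CH:1]=[CH:9]/C#N>>N#C[C@@H:1]1[CH2:5][N:7](C2CC2)[O:2][C@H:9]1C#N`

`CC[N+:7](=[CH2:5])[O-:2].N#C/[CH:1]=[CH:9]/C#N>>CC[N:7]1[CH2:5][C@H:1](C#N)[C@@H:9](C#N)[O:2]1`

The two reactions drawn here belong to one class: read from left to right, each is a 1,3-dipolar cycloaddition of a nitrone to an alkene.

The single change between the two structures is the group on N7: the cyclopropyl member carries a three-membered carbon ring there, bound through one of its ring carbons, and the ethyl member carries an ethyl group. In each member the nitrone is a chain of three atoms, with C5, a methylene end, doubly bonded to N7, and O2 singly bonded to N7. N7 bears a positive formal charge and O2 a negative one. The alkene is the same molecule in both reactions: C1 and C9 are joined by a double bond, each bears one hydrogen and one cyano group, and the two cyano groups stand trans. In both members two bonds form, C5-C1 and O2-C9. C5-N7 drops to a single bond, and C1-C9 drops to a single bond. The varied group sits on a reacting atom: N7 forms no new bond, but it belongs to C5-N7 and stands next to C5 and O2, the atoms that take up the new bonds. Each product is a neutral isoxazolidine, a five-membered ring of O2, N7, C5, C1 and C9, with cyano groups on C1 and C9 and the cyclopropyl or ethyl group on N7.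

The energies at both levels rest on the geometries optimised at B3LYP-D3(BJ)/def2-SVP; the two barriers have the same kind of zero: the separated molecules; gaps of 1.0 kcal/mol or less are left uncalled; the numbers compared are electronic energies in the gas phase. The cyclopropyl member's barrier stands at 6.6 kcal/mol and the ethyl member's at 5.0 kcal/mol at M06-2X/def2-TZVP; the ethyl member's is the lower by 1.6 kcal/mol. At ωB97M-V/def2-TZVP, the cyclopropyl member has a barrier of 5.7 kcal/mol and the ethyl member one of 4.6 kcal/mol; between the two lies a gap of 1.1 kcal/mol, the ethyl member being the lower. From M06-2X/def2-TZVP to ωB97M-V/def2-TZVP the cyclopropyl member's barrier moves by -0.9 kcal/mol and the ethyl member's by -0.4 kcal/mol; with its sign, as the ethyl member's barrier less the cyclopropyl member's, the gap reads -1.6 kcal/mol and then -1.1 kcal/mol: a move of 0.5 kcal/mol. Across 268 counted pairs of 330 reactions in this class, the same change of level moves a barrier by 0.7 kcal/mol in the median and a pair's gap by 0.2 kcal/mol, sizes without sign; eight of ten gaps move by 0.5 kcal/mol or less; 170 of the pairs have a gap that is called at M06-2X/def2-TZVP: at ωB97M-V/def2-TZVP the order is kept in 159 of these, turned round in none and too close to call in 11; the count takes in this pair too. With a further pair of the class in view, the gap at M06-2X/def2-TZVP stands for the gap at ωB97M-V/def2-TZVP, give or take 0.5 kcal/mol in eight cases of ten; a barrier by itself moves by 0.7 kcal/mol in the median, at least twice as far as a gap (0.2 kcal/mol); how true either level is lies outside these numbers. This pair's gap moves by 0.5 kcal/mol, within the allowance of 0.5 kcal/mol; the ethyl member has the lower barrier at M06-2X/def2-TZVP and at ωB97M-V/def2-TZVP alike: the order holds.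

How often such an estimate holds was counted on some computed cases of the class; for further cases it may hold less often.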